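Which bonds are lost in the step `COC(=O)[C:4]1=[CH:9][C@H:1]2C[C@@H](C(F)(F)F)[C@@H:7]1[O:3][C:5]2=O>>COC(=O)[C:4]1=[CH:7][C@H](C(F)(F)F)C[CH:1]=[CH:9]1.O=[C:5]=[O:3]`, and what stands on each side of it? A methyl ester group sits on C4, which is bonded to C7, a trifluoromethyl group sits on the other ring neighbour of C7, and a methylene group stands next to C1. The step drawn here, read from left to right, is a retro-Diels-Alder loss of carbon dioxide from the bicyclic adduct of a 2-pyrone and an alkene.

The reactant contains a carbon ring of six atoms, spanned by a lactone bridge of two atoms. In this adduct C1 and C7 are the bridgeheads, and each carries one hydrogen and is a stereocentre as drawn. C4 and C9 share a double bond, and C9 carries one hydrogen and is bonded to C1. O3 links C7 to the carbonyl carbon C5, and C5 is bonded to C1.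

Two bonds break: C1-C5 and C7-O3. The products hold no bond between atoms that are unbonded in the reactant. One product is carbon dioxide, built from C5, O3 and the carbonyl oxygen of C5; in it, O3-C5 rises to a double bond. The other product is a ring of six carbon atoms that bears the methyl ester and trifluoromethyl groups. In this ring, C1-C9 rises to a double bond, C4-C7 rises to a double bond, and C9-C4 drops to a single bond, which links the two new double bonds. C1 and C7 are stereocentres in the reactant only; in the ring product each is a double-bonded carbon with one hydrogen.

A reaction energy is the difference between the separate, relaxed molecules of the two sides; the energies are electronic, in the gas phase; the geometries come from B3LYP-D3(BJ)/def2-SVP and stay the same at both levels. At M06-2X/def2-TZVP this step's reaction energy is -4.6 kcal/mol; at ωB97M-V/def2-TZVP it is -2.7 kcal/mol: the reaction energy shifts by +1.9 kcal/mol. Within the class, over 384 counted steps, the median shift is +1.8 kcal/mol, with eight of ten between +1.4 kcal/mol and +2.4 kcal/mol; this step is among those counted and lies inside that span. On a further step of the class, the reaction energy at ωB97M-V/def2-TZVP is estimated as the one at M06-2X/def2-TZVP plus 1.8 kcal/mol; 0.6 kcal/mol is the margin, as far as that span reaches from the median; what the margin covers is the shift's spread among the counted steps, not the error of either level. Applied to this step, the rule turns -4.6 kcal/mol into -2.8 kcal/mol (plus 1.8 kcal/mol); at ωB97M-V/def2-TZVP the calculation gives -2.7 kcal/mol, a gap of 0.1 kcal/mol, inside the margin.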